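What do the two molecules bring to this step, and which bonds change between the two sides?

Start from the drawing, `Clc1ccc([C:3]([CH:7]=[C:8]=[O:5])=[O:2])cc1.[CH:6]#[CH:4]>>Clc1ccc(-[c:3]2[cH:7][c:8](=[O:5])[cH:4][cH:6][o:2]2)cc1`, where a para-chlorophenyl group sits on C3, right next to the carbonyl oxygen O2, and the ketene carbon C8 carries O5. The step drawn here, read from left to right, is a [4+2] cycloaddition of an alpha-oxoketene with an alkyne to a 4H-pyran-4-one. On the left stand two molecules. The first, `[O:5]=[C:8]=[CH:7][C:3](=[O:2])c1ccc(Cl)cc1`, is the alpha-oxoketene, with its carbonyl group at C3 and its ketene group at C8; the carbon C7 between them bears one hydrogen. The second, `[CH:6]#[CH:4]`, is the alkyne, with one hydrogen on each of its carbons, C4 and C6. On the right stands one molecule, `[O:5]=[c:8]1[cH:4][cH:6][o:2][c:3](-c2ccc(Cl)cc2)[cH:7]1`, whose six-membered ring holds five carbons and one oxygen. Two bonds form: O2-C6 joins the carbonyl oxygen to one alkyne carbon, and C8-C4 joins the ketene carbon to the other. No bond breaks outright. C6-C4, drawn triple on the left, is drawn double on the right. O2-C3 drops to a single bond, and C7-C8 drops to a single bond. C3-C7 rises to a double bond.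

Geometries, harmonic frequencies and energies are all computed at B3LYP-D3(BJ)/def2-SVP in the gas phase; in this class two molecules become one; a reaction energy here is the product side's energy less the reactant side's, taken between the separate, relaxed molecules of the two sides. In electronic energy the reaction energy is -64.3 kcal/mol, with zero-point energy -58.0 kcal/mol: this step's correction comes to +6.3 kcal/mol. The correction is a change in zero-point energy, the energy that every vibration keeps even at absolute zero: where two molecules join, part of their translation and rotation turns into new vibrations, which add to the product side's zero-point energy. Taking every class together, over 22,029 computed steps in which two molecules become one, none larger than 28 non-hydrogen atoms, the corrections have their median at +4.5 kcal/mol; +3.4 kcal/mol to +5.6 kcal/mol holds four in five; for a step whose class is not counted, that gives: electronic reaction energy plus 4.5 kcal/mol, margin 1.1 kcal/mol. That count is mostly of cycloadditions, though, and a whole class of any kind can lie outside its margin. Narrowed to this class (277 counted steps) the median correction is +5.6 kcal/mol and four in five fall between +5.1 kcal/mol and +6.2 kcal/mol; this step's own correction lies over that range. The finer rule puts the reaction energy with zero-point energy of a further step of the class at its electronic reaction energy plus 5.6 kcal/mol, margin 0.6 kcal/mol, that range's farthest reach from its median; it is the correction's spread that the margin measures: how accurate the reaction energy is at this level is another matter. Here the rule by the count of molecules yields -59.8 kcal/mol and the calculation -58.0 kcal/mol: a gap of 1.8 kcal/mol, outside that rule's margin of 1.1 kcal/mol. Worked with the class's median, -64.3 kcal/mol plus 5.6 kcal/mol comes to -58.7 kcal/mol, 0.7 kcal/mol from the computed -58.0 kcal/mol, outside the class's margin of 0.6 kcal/mol; on this step the class's rule is the closer of the two. B3LYP-D3(BJ)/def2-SVP puts this step's electronic reaction energy too low: on the same geometries ωB97M-V/def2-TZVP gives -56.9 kcal/mol.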